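Student: When this azide meets this oxygen ring, which bonds change, and do they change together or one after the other?

Tutor: Let us begin at the reactant end of the path, with the two molecules as drawn, and read the reaction from there: `Clc1ccccc1[N:6]=[N+:8]=[N-:4].C1C[CH:5]=[CH:1]O1>>Clc1ccccc1[N:6]1[N:8]=[N:4][C@@H:5]2CCO[C@H:1]12`. The azide is `Clc1ccccc1[N:6]=[N+:8]=[N-:4]`. Its chain of three nitrogens is tied to the chlorinated benzene ring through N6; N8, in the middle, carries the formal plus charge, and N4, at the open end, the formal minus charge. The other partner is `C1C[CH:5]=[CH:1]O1`, a five-membered ring with one oxygen, in which C1 and C5 share the double bond and C1 is the carbon bonded to the oxygen. Now compare the right-hand side, `Clc1ccccc1[N:6]1[N:8]=[N:4][C@@H:5]2CCO[C@H:1]12`. Two bonds form there: N6-C1 and N4-C5. C1-C5 drops to a single bond, and so does N6-N8. The product holds a new five-membered ring fused to the old one. Its atoms are the three nitrogens, C1 and C5.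

As drawn, from left to right, this step is a 1,3-dipolar cycloaddition of an azide to an alkene.

Two conventions apply to all that comes. The setting, unless another is named: electronic energy, B3LYP-D3(BJ)/def2-SVP, the gas phase, with a barrier measured from the complex of the two partners. Charges are IAO charges and bond orders are Wiberg bond orders in the IAO basis.

Now walk with me from the reactant end toward the product end. Where on the way does the transition state lie? The transition state is reached at 38% of the stretch of the path in which the bonds change. The pairs to look at there are N6 with C1 and N4 with C5. The point at 38% of the stretch of the path in which the bonds change has an electronic energy at B3LYP-D3(BJ)/def2-SVP in the gas phase of 15.5 kcal/mol above the complex of the two partners, with 2.28 Å for N6-C1 (bond order 0.23), 2.08 Å for N4-C5 (0.39). For the climb to this saddle point the calculation gives a barrier that comes to 15.5 kcal/mol in electronic energy above the complex of the two partners at B3LYP-D3(BJ)/def2-SVP in the gas phase. Right beside it stands a barrier that comes to 20.4 kcal/mol in electronic energy above the complex of the two partners at ωB97M-V/def2-TZVP//B3LYP-D3(BJ)/def2-SVP in the gas phase.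

By bond order, how far have N6-C1 and N4-C5 come at this point? The two forming bonds have made 32% of their change in bond order at the transition state, on average: by that measure (under 40% early, over 60% late) it is early; where it lies on the way, in per cent of the stretch, is another measure. And which of the two has come further? N4-C5 is further along than N6-C1 at the transition state.

That brings us to your question: do the two bonds change together, or one after the other? Along the path N6-C1 lags behind N4-C5. At what point of the stretch does each reach its midpoint? N4-C5 is half changed at 44% of the stretch of the path in which the bonds change, and N6-C1 is half changed at 63% of that stretch. Along the path the bonds change in one stage.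

Now stay with the same two pairs, N6 with C1 and N4 with C5, on the product side of the saddle point. The point at 76% of the stretch of the path in which the bonds change has an electronic energy at B3LYP-D3(BJ)/def2-SVP in the gas phase of 0.4 kcal/mol below the complex of the two partners, with 1.91 Å for N6-C1 (bond order 0.62), 1.55 Å for N4-C5 (0.91). The point at 76% of that stretch is not the path's end: its energy stands 25.4 kcal/mol above the minimum at the product end of the path. For the step as a whole the calculation finds a -25.8 kcal/mol reaction energy in electronic energy between the minima at the two ends of the path at B3LYP-D3(BJ)/def2-SVP in the gas phase.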